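The cyclopropyl member: `C1CC1[NH2+:4][BH3-:9].C1CC[C:8](=[O:5])C1>>C1CC1[NH:4][BH2:9].C1CC[CH:8]([OH:5])C1`. The methoxymethyl member: `COC[NH2+:4][BH3-:9].C1CC[C:8](=[O:5])C1>>COC[NH:4][BH2:9].C1CC[CH:8]([OH:5])C1`. As drawn, from left to right, either reaction is a transfer of two hydrogens from an amine borane to a carbonyl group.

The carbonyl partner is the same in both reactions: cyclopentanone, a ring of five carbons. Its carbonyl carbon is C8 and its carbonyl oxygen is O5. The reacting core of the amine borane is also shared: nitrogen N4 is bonded to boron B9, with a formal positive charge on N4 and a formal negative charge on B9. N4 carries the hydrogen H4, and B9 carries the hydrogen H9. Two bonds break, H4-N4 and B9-H9, and two bonds form, H4-O5 and H9-C8. H4 passes from N4 to O5, H9 passes from B9 to C8, and C8-O5 drops to a single bond. The one group that is changed stands directly on N4, an atom that loses its bond to H4. In the cyclopropyl member this group is a cyclopropyl ring. In the methoxymethyl member it is a methoxymethyl group, whose methylene carbon is bonded to N4 and to the methoxy oxygen. The products are cyclopentanol, with the former H9 on C8 and the former H4 on O5, and an uncharged aminoborane, in which N4 retains the changed group and one hydrogen and B9 retains two hydrogens.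

The barriers are given in electronic energy, in the gas phase; two barriers that lie 1.0 kcal/mol or less apart count as too close to call; each structure is the one optimised at B3LYP-D3(BJ)/def2-SVP, whatever the level of its energy; both members' barriers are counted from the separated molecules. At M06-2X/def2-TZVP the barrier is 6.1 kcal/mol for the cyclopropyl member and 7.2 kcal/mol for the methoxymethyl member; between the two lies a gap of 1.1 kcal/mol, the cyclopropyl member being the lower. The barriers at ωB97M-V/def2-TZVP are 7.7 kcal/mol for the cyclopropyl member and 8.9 kcal/mol for the methoxymethyl member: the two lie 1.2 kcal/mol apart, and the cyclopropyl member has the lower barrier. Going from M06-2X/def2-TZVP to ωB97M-V/def2-TZVP, the barrier of the cyclopropyl member moves by +1.6 kcal/mol, that of the methoxymethyl member by +1.7 kcal/mol: the gap (the methoxymethyl member's barrier less the cyclopropyl member's) goes from +1.1 kcal/mol to +1.2 kcal/mol and so moves by 0.1 kcal/mol. Taking the counted pairs of the class together, 85 pairs of 88 reactions, by size, the median move is 1.9 kcal/mol for a barrier and 0.2 kcal/mol for a gap, and eight gaps of ten move by 0.3 kcal/mol or less; 49 of the pairs have a gap that is called at M06-2X/def2-TZVP: at ωB97M-V/def2-TZVP the order is kept in 48 of these, turned round in none and too close to call in 1; this pair is one of those counted. Turning to a further pair of the class, the gap at M06-2X/def2-TZVP stands for the gap at ωB97M-V/def2-TZVP, give or take 0.3 kcal/mol in eight cases of ten; the barriers themselves move at least twice as far: 1.9 kcal/mol in the median against 0.2 kcal/mol; these numbers leave aside how near either level comes to the truth. The gap of this pair moves by 0.1 kcal/mol, which lies within the 0.3 kcal/mol that covers eight cases of ten; and the order stands: the lower barrier is the cyclopropyl member's at M06-2X/def2-TZVP and at ωB97M-V/def2-TZVP.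

How often such an estimate holds was counted on some computed cases of the class; for further cases it may hold less often.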